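`[C@H]1(C(Nc2ccc(nc2)C2(CCOCC2)OC)=O)[O:7][c:9]2c(CC1)cc(F)[cH:1][c:5]2-[c:3]1[c:6](n(n[c:10]1[CH3:2])C)[CH3:8]`

This molecule holds a benzene ring fused to a six-membered ring that contains O7, and that benzene ring is joined through the single bond C3-C5 to a five-membered pyrazole ring. Further along, an amide links the fused system to a pyridine ring, which carries a six-membered ring with an oxygen and a methoxy group. `[C@H]1(C(Nc2ccc(nc2)C2(CCOCC2)OC)=O)[O:7][c:9]2c(CC1)cc(F)[cH:1][c:5]2-[c:3]1[c:6](n(n[c:10]1[CH3:2])C)[CH3:8]` Your question was a short one: how high is the barrier for the pyrazole to swing through the plane of the benzene ring? The moving part is the bond C3-C5, and everything else simply rides along. No bond forms or breaks: this is a biaryl-type turn through the plane. Of the four atoms beside the axis, C10 bears a methyl group, C6 bears a methyl group, C9 belongs to a fused ring and C1 bears a hydrogen. In the flat form C10 lines up with C1, and C6 with C9. The source of structures and energies is OrbMol v2, which is a neural network potential.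

The forecaster worked from the drawing alone. The forecaster reasoned that the rings began well twisted, as neither methyl group could comfortably approach the plane of the benzene ring and the weak conjugation between the rings could not hold them level. The mild bulk of the oxygen and the outward splay of substituents on the five-membered ring suggested a twist short of a right angle. In the flat transition state, the forecaster judged the push of the methyl on C10 against H1 to be moderate and the push of the methyl on C6 against O7 to be severe, with the nitrogen methyl buttressing that group and stopping it from leaning away. Relief seemed available through rotation of both methyls, a stretch of C3-C5, opening of the exocyclic angles and bowing of the rings, while O7 stayed tied into its saturated ring, which could pucker only slightly. The lone pairs on O7 might even attract H8 weakly and soften that contact. The forecaster therefore settled on a moderate barrier, below that of a biaryl with all four flanking positions substituted and well above that of an unhindered one.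

Now for the calculation, energies first and geometry after. The zero is the starting form, with gas-phase electronic energy. The answer to your question is that the turn crosses a saddle point 12.5 kcal/mol above the start. The barrier comes from one initial conformer. On the barrier the forecaster named 13.0 kcal/mol, which is 0.5 kcal/mol too high. The step ends 3.8 kcal/mol above its start, which leaves a return barrier of 8.7 kcal/mol.

Next, follow the shape along the path. At the saddle point the twist of one ring against the other comes to 4°; it is about 55° in the first minimum and about 65° in the second minimum. On the twist at the start the forecaster named 68°, which is about 13° too wide. Each edge of the passage has its own contact. At the transition state, where C10 meets C1, H2···H1 is down to 1.98 Å. On the edge where C6 faces C9, the closest contact at the transition state is H8···O7 at 2.32 Å. The potential stands in for ωB97M-V with def2-TZVPD. The remaining readings complete the picture. The torsion angle C10-C3-C5-C9 is -177° at the saddle point. At the transition state the angle C10-C3-C5 comes to 124°; it is 126° in the first minimum and 126° in the second minimum. C3-C5 is 1.47 Å in the first minimum, 1.49 Å at the transition state and 1.47 Å in the second minimum. The passage with C10 facing C9 was not computed.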